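Question: how does the carbamoyl group of `C=C(C#N)OC(N)=O` travel from oxygen to carbon to give `N#CC(=O)CC(N)=O`, and how high is the climb?

The answer starts from the drawn structures. In the labelled reactant `N#C[C:5]([O:3][C:9](N)=O)=[CH2:8]`, C5 carries a cyano group, the oxygen O3 and a double bond to the terminal methylene carbon C8. O3 is joined to C9, and C9 bears an amino group and its own carbonyl oxygen. In the labelled product `N#C[C:5](=[O:3])[CH2:8][C:9](N)=O`, C9 with the same two groups sits on C8. The bond C8-C9 forms and the bond C9-O3 breaks. C5-O3 rises to a double bond, and C8-C5 drops to a single bond. The reacting atoms O3, C5, C8 and C9 form a ring of four atoms at the transition state.

From these structures alone a forecaster worked out what should happen. The forecaster reasoned that a four-membered arrangement would be a poor geometry for such a shift and that this should make the climb costly. It reasoned that the amino group and the carbonyl oxygen on C9 could support a cation-like C9 as the bond to O3 stretches. The forecaster thought that the cyano group on C5 would make the departing enolate part a good anion. A polarised saddle point of this kind was expected to cost less than an unsubstituted four-centre shift. The forecaster argued that the supported event should be the cleavage at O3, so it expected C9-O3 to change before C8-C9. The forecaster expected that the path would run in two stages. The forecaster pictured that a stretching of the old bond would come and then a capture of the carbamoyl carbon by the methylene carbon. The forecaster judged the step to be exothermic, and with the partly dissociative character it expected a central transition state.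

Now the path itself, from the reactant end. Two conventions apply: the level is B3LYP-D3(BJ)/def2-SVP in the gas phase and the energies are given in electronic energy, unless something else is named; a barrier is counted from the minimum at the reactant end of the path, and bond orders are Wiberg bond orders in the IAO basis. Near the start the thing to look at is the distance between C8 and C9 beside the length of the bond to O3: at 2% of the stretch of the path in which the bonds change the electronic energy at B3LYP-D3(BJ)/def2-SVP in the gas phase is 13.1 kcal/mol above the minimum at the reactant end of the path, with C8-C9 at 2.59 Å (bond order 0.01), C9-O3 at 1.46 Å (0.85).

Where does the top lie? The transition state comes at 52% of the stretch of the path in which the bonds change. The top of the path corresponds to a 59.2 kcal/mol barrier in electronic energy above the minimum at the reactant end of the path at B3LYP-D3(BJ)/def2-SVP in the gas phase. Single points on the same geometries yield a 61.6 kcal/mol barrier in electronic energy above the minimum at the reactant end of the path at ωB97M-V/def2-TZVP//B3LYP-D3(BJ)/def2-SVP in the gas phase. On the height, the blind forecast of 34.0 kcal/mol for the barrier in electronic energy above the minimum at the reactant end of the path at B3LYP-D3(BJ)/def2-SVP in the gas phase came out 25.2 kcal/mol too low. As for the place of the saddle point, the blind forecast that the transition state would be central holds: judged by how far the bond changes have come, the transition state is central.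

How do the two bonds stand relative to each other? C9-O3 is half changed at 42% of the stretch of the path in which the bonds change, and C8-C9 is half changed at 60% of that stretch. Regarding the sequence: the blind forecast that C9-O3 would change before C8-C9 along the path has the numbers leaning in its favour: they put C9-O3 ahead, though not by enough on every measure for a firm call. The forecast that the path would run in two stages does not hold: the path has a single stage.

What remains is the product end, where the same two distances are the ones to read: at 99% of the stretch of the path in which the bonds change the electronic energy at B3LYP-D3(BJ)/def2-SVP in the gas phase is 16.3 kcal/mol above the minimum at the reactant end of the path, with C8-C9 at 1.68 Å (bond order 0.86), C9-O3 at 2.30 Å (0.03).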